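`[H]/N=[CH:9]/[CH:8]=[N:5]/N`

A: Here C9 carries H9 and a doubly bonded nitrogen, C8 next to it carries one hydrogen, and N5 on the far side of C8 carries an amino group: `[H]/N=[CH:9]/[CH:8]=[N:5]/N>>N=[C:9]=[CH:8][NH:5]N`.

B: Which bonds change?

A: N5-H9 forms and C9-H9 breaks. C8-C9 rises to a double bond, and C8-N5 drops to a single bond. At the transition state the reacting atoms form a ring of four atoms.

B: H9 travels from C9 to N5, then. What would one expect from the structures alone?

A: The forecaster reasoned that a hydrogen bridging two atoms that are not adjacent would overlap poorly at the transition state, and it expected this shift to be costly.

B: And the position of the saddle point?

A: The forecaster reasoned that the planar conjugated reactant would give way to a cumulated product that had lost that conjugation. It expected an uphill step and therefore a late transition state, with the hydrogen already closer to N5 than to C9.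

B: Which bond did it put in front?

A: It expected C9-H9 to change before N5-H9, since the carbon-hydrogen bond should stretch before the hydrogen could approach the nitrogen.

B: One motion or two?

A: It reasoned that both events should belong to one continuous motion through a single saddle, and it expected a single stage.

B: Let us walk the path. What convention do the numbers carry?

A: Barriers are counted from the minimum at the reactant end of the path; unless something else is named they are given in electronic energy, in the gas phase, at B3LYP-D3(BJ)/def2-SVP. Bond orders are Wiberg bond orders in the IAO basis.

B: Where do N5-H9 and C9-H9 stand on the climb?

A: For the two bonds to H9, 23% into the stretch of the path in which the bonds change, the electronic energy at B3LYP-D3(BJ)/def2-SVP in the gas phase stands at 52.1 kcal/mol above the minimum at the reactant end of the path; N5-H9 is 1.64 Å long (bond order 0.12), C9-H9 is 1.26 Å long (0.75).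

B: Where does the transition state lie?

A: The transition state comes at 56% of the stretch of the path in which the bonds change. In terms of position, the blind forecast that the transition state would be late does not hold: judged by how far the bond changes have come, the transition state is central.

B: How high does the path go there?

A: The calculation finds a barrier in electronic energy above the minimum at the reactant end of the path at B3LYP-D3(BJ)/def2-SVP in the gas phase that comes to 72.9 kcal/mol, and beside it stands a barrier in electronic energy above the minimum at the reactant end of the path at ωB97M-V/def2-TZVP//B3LYP-D3(BJ)/def2-SVP in the gas phase that comes to 76.1 kcal/mol. Concerning the height, the blind forecast of 62.0 kcal/mol for the barrier in electronic energy above the minimum at the reactant end of the path at B3LYP-D3(BJ)/def2-SVP in the gas phase was 10.9 kcal/mol too low.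

B: Now the sequence and the shape of the path.

A: The blind forecast that C9-H9 would change before N5-H9 along the path stays open: the calculation does not settle it. The forecast that the path would run in one stage holds: the path runs in one stage.

B: What do N5-H9 and C9-H9 show further on?

A: 93% into the stretch of the path in which the bonds change, the electronic energy at B3LYP-D3(BJ)/def2-SVP in the gas phase stands at 56.4 kcal/mol above the minimum at the reactant end of the path; N5-H9 is 1.06 Å long (bond order 0.83), C9-H9 is 1.93 Å long (0.05). The point at 93% of that stretch is not the path's end: its energy stands 28.4 kcal/mol above the minimum at the product end of the path. The step carries a 28.0 kcal/mol reaction energy in electronic energy between the minima at the two ends of the path at B3LYP-D3(BJ)/def2-SVP in the gas phase.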